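`Cl[C:5]([CH:6]=[CH2:7])=[CH2:1].FC(F)[CH:8]=[O:2]`

I begin with the ring of the reacting atoms at the saddle point: six atoms, C1, C5, C6, C7, O2 and C8. Here is the step as drawn: `Cl[C:5]([CH:6]=[CH2:7])=[CH2:1].FC(F)[CH:8]=[O:2]>>FC(F)[C@@H:8]1[CH2:1][C:5](Cl)=[CH:6][CH2:7][O:2]1`. The step drawn here, read from left to right, is a hetero-Diels-Alder reaction of a diene with a heterodienophile.

I read the drawing atom by atom. C1 and C7 are the two ends of the diene, and C5 carries the chlorine. C8 and O2 are the carbon and oxygen of the aldehyde group, and C8 carries the difluoromethyl group. Now the bonds. C1-C8 forms. C7-O2 forms. C5-C6 rises to a double bond. C1-C5 drops to a single bond. C6-C7 drops to a single bond. C8-O2 drops to a single bond. The saddle point is exo, with the difluoromethyl group as its reference group.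

Next I fix the structures. The saddle point and the minima on both sides were optimised at B3LYP-D3(BJ)/def2-SVP, and every other level is a single point on those geometries. I have three questions. How high is the barrier on these structures? What does each other level give? How far does each one stand from the level of the geometry?

Here the level is B3LYP-D3(BJ)/def2-SVP in the gas phase, energies are told in electronic energy and a barrier is measured from the separated molecules, save where something else is named. I start from a 12.2 kcal/mol barrier above the separated molecules, in electronic energy at B3LYP-D3(BJ)/def2-SVP in the gas phase. Now I turn to the single points. The calculation gives a 17.7 kcal/mol barrier above the separated molecules, in electronic energy at B3LYP/6-31G(d)//B3LYP-D3(BJ)/def2-SVP in the gas phase. Next comes a 16.0 kcal/mol barrier above the separated molecules, in electronic energy at ωB97X-D/def2-SVP//B3LYP-D3(BJ)/def2-SVP in the gas phase. The third single point brings an 18.3 kcal/mol barrier above the separated molecules, in electronic energy at ωB97X-D/6-311+G(d,p)//B3LYP-D3(BJ)/def2-SVP in the gas phase. I close the barriers with a 20.1 kcal/mol barrier above the separated molecules, in electronic energy at ωB97X-D/def2-TZVP//B3LYP-D3(BJ)/def2-SVP in the gas phase.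

Now the reaction energies, in the same sequence. My starting entry is a reaction energy of -34.9 kcal/mol between the separate, relaxed molecules of the two sides, in electronic energy at B3LYP-D3(BJ)/def2-SVP in the gas phase. Beside it I put a reaction energy of -30.0 kcal/mol between the separate, relaxed molecules of the two sides, in electronic energy at B3LYP/6-31G(d)//B3LYP-D3(BJ)/def2-SVP in the gas phase. I add a reaction energy of -40.5 kcal/mol between the separate, relaxed molecules of the two sides, in electronic energy at ωB97X-D/def2-SVP//B3LYP-D3(BJ)/def2-SVP in the gas phase. Then I note a reaction energy of -34.5 kcal/mol between the separate, relaxed molecules of the two sides, in electronic energy at ωB97X-D/6-311+G(d,p)//B3LYP-D3(BJ)/def2-SVP in the gas phase. The list closes with a reaction energy of -33.5 kcal/mol between the separate, relaxed molecules of the two sides, in electronic energy at ωB97X-D/def2-TZVP//B3LYP-D3(BJ)/def2-SVP in the gas phase.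

That leaves the third question, the shifts in the barrier. I take them one by one. To begin, in electronic energy in the gas phase, the change from B3LYP-D3(BJ)/def2-SVP to B3LYP/6-31G(d)//B3LYP-D3(BJ)/def2-SVP raises the barrier, counted from the separated molecules, by 5.5 kcal/mol. I go on to the next one: in electronic energy in the gas phase, the change from B3LYP-D3(BJ)/def2-SVP to ωB97X-D/def2-SVP//B3LYP-D3(BJ)/def2-SVP raises the barrier, counted from the separated molecules, by 3.8 kcal/mol. Then, in electronic energy in the gas phase, the change from B3LYP-D3(BJ)/def2-SVP to ωB97X-D/6-311+G(d,p)//B3LYP-D3(BJ)/def2-SVP raises the barrier, counted from the separated molecules, by 6.1 kcal/mol. To finish, in electronic energy in the gas phase, the change from B3LYP-D3(BJ)/def2-SVP to ωB97X-D/def2-TZVP//B3LYP-D3(BJ)/def2-SVP raises the barrier, counted from the separated molecules, by 7.9 kcal/mol.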